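`C[N+:5](=[CH2:6])[N-:8]C(=O)C(F)(F)F.N#CC[C:7]#[CH:3]>>C[N:5]1[CH2:6][C:7](CC#N)=[CH:3][N:8]1C(=O)C(F)(F)F`

`C[N+:5](=[CH2:6])[N-:8]C(=O)C(F)(F)F.COC(OC)[C:7]#[CH:3]>>COC(OC)[C:7]1=[CH:3][N:8](C(=O)C(F)(F)F)[N:5](C)[CH2:6]1`

Taken from left to right as drawn, each of the two reactions is a 1,3-dipolar cycloaddition of an azomethine imine to an alkyne.

A single group is changed between the two reactions: C7 carries a cyanomethyl group in the cyanomethyl member and a dimethoxymethyl group in the dimethoxymethyl member. The left-hand side of each reaction holds two separate molecules. One of them, the same in both members, is the azomethine imine, with a double bond between C6 and N5, a positive formal charge on N5 and a negative formal charge on N8. The other is a terminal alkyne, with a triple bond between C7 and C3 and a hydrogen on C3. The right-hand side of each reaction is a single neutral molecule that contains a five-membered ring. The ring runs through N5, C6, C7, C3 and N8. In both members the same changes separate the two sides. Two bonds form, C6-C7 and N8-C3. C6-N5 drops to a single bond, and C7-C3 drops to a double bond. The formal charges on N5 and N8 are gone. The changed group is bonded directly to C7 on both sides, so it stands on an atom whose bonds change: an alkyne carbon on the left-hand side, a ring carbon on the right-hand side. Its carbon on C7 bears the cyano group in the cyanomethyl member and two methoxy groups in the dimethoxymethyl member, each separated from C7 by that carbon.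

Only the level changes; the reaction energies stay electronic and in the gas phase; which member has the lower, that is the more negative, reaction energy is said only for differences above 1.0 kcal/mol; the four numbers rest on the structures optimised at B3LYP-D3(BJ)/def2-SVP; a reaction energy is, for both members, the difference between the separate, relaxed molecules of the two sides, left-hand side subtracted from right-hand side. The reaction energies at B3LYP-D3(BJ)/def2-SVP are -62.9 kcal/mol (the cyanomethyl member) and -64.9 kcal/mol (the dimethoxymethyl member); the dimethoxymethyl member's reaction energy is the lower of the two, by 2.0 kcal/mol. At ωB97M-V/def2-TZVP the reaction energy of the cyanomethyl member is -60.2 kcal/mol and that of the dimethoxymethyl member -61.6 kcal/mol; the difference comes to 1.4 kcal/mol, and the lower value belongs to the dimethoxymethyl member. The difference, the dimethoxymethyl member's reaction energy less the cyanomethyl member's, is what a formal exchange would cost or give: the dimethoxymethyl member's reaction forwards together with the cyanomethyl member's backwards. Putting ωB97M-V/def2-TZVP in place of B3LYP-D3(BJ)/def2-SVP shifts the cyanomethyl member's reaction energy by +2.7 kcal/mol and the dimethoxymethyl member's by +3.3 kcal/mol; that takes the difference from -2.0 kcal/mol to -1.4 kcal/mol: a change of 0.6 kcal/mol. For 263 counted pairs from 257 reactions of the class, a reaction energy shifts by 1.8 kcal/mol in the median, a difference by 0.5 kcal/mol (sizes only); eight in ten differences change by 0.9 kcal/mol at most; 197 pairs can be ranked at B3LYP-D3(BJ)/def2-SVP, and at ωB97M-V/def2-TZVP the ranking is unchanged in 190, reversed in none and lost, as too close, in 7; this pair is one of the pairs counted for the class. If a pair is a new one of this class, the difference at B3LYP-D3(BJ)/def2-SVP serves as the estimate at ωB97M-V/def2-TZVP, to within 0.9 kcal/mol eight times out of ten; in 190 of the 197 ranked pairs the lower member stays the same; a difference changes by 0.5 kcal/mol in the median, a reaction energy on its own shifts by 1.8 kcal/mol: at least twice as much; the accuracy of either level is not what these counts test. The rule, applied to this pair, misses by 0.6 kcal/mol, within the 0.9 kcal/mol allowed; at B3LYP-D3(BJ)/def2-SVP as at ωB97M-V/def2-TZVP, the lower reaction energy belongs to the dimethoxymethyl member.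

How often such an estimate holds was counted on some computed cases of the class; for further cases it may hold less often.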